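`C/[N:7]=[N+:3](/[O-:9])[CH2:6]C`

C6-O9 has to form and C6-N3 has to break in `C/[N:7]=[N+:3](/[O-:9])[CH2:6]C>>C/[N:7]=[N:3]/[O:9][CH2:6]C`. The class of this step gathers steps that start from one molecule, drawn from a public data set and recomputed alike, in each of which, as here, a carbon-oxygen bond forms and a carbon-nitrogen bond breaks. The sorting looks at the changing bonds and at which of them share an atom, at nothing beyond in the molecule; the members hold up to 10 non-hydrogen atoms.

What is the starting molecule? It is an azoxy compound, an open chain of atoms with no ring. N3 stands at its centre with a formal positive charge and three neighbours: O9, which carries a formal negative charge, C6, and N7, joined to N3 by a double bond. N7 also bears a methyl group.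

What sits at the carbon that changes partners? C6 is the methylene carbon of an ethyl group, with two hydrogens and a terminal methyl group on it. Its new partner O9 has N3 as its sole neighbour in the reactant, so C6 and O9 are two bonds apart through N3.

What is new in the product? In `C[CH2:6][O:9]/[N:3]=[N:7]/C`, O9 bears C6 and stands between it and N3: an ethoxy group on a nitrogen-nitrogen double bond. Neither N3 nor O9 carries a formal charge in it.

What shape do the reacting atoms take at the saddle point? Three of the four labelled atoms form a ring at the transition state, and the other labelled atom lies outside it.

Gas phase, electronic energies, barriers from the minimum at the reactant end of the path; the geometries come from B3LYP-D3(BJ)/def2-SVP.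

This step's barrier reads 64.7 kcal/mol at M06-2X/def2-TZVP and 61.4 kcal/mol at ωB97M-V/def2-TZVP, a move by -3.3 kcal/mol. Its class, 145 steps computed alike, has a median of -2.1 kcal/mol for that change, with eight of ten from -3.2 kcal/mol to +0.1 kcal/mol: this step lies under the lower end of that span. The class's median move, -2.1 kcal/mol, is smaller than the allowance, so it is the allowance that counts; for a next step computed alike expect the barrier at ωB97M-V/def2-TZVP within 2.2 kcal/mol of its barrier at M06-2X/def2-TZVP plus the class's median: it held in eight of ten or more of these steps. Taken as it is, this step's barrier at M06-2X/def2-TZVP misses the one at ωB97M-V/def2-TZVP by 3.3 kcal/mol; once the median is added the distance is 1.2 kcal/mol (the sum: 62.6 kcal/mol): within the allowance; the allowance is the longer of the span's two sides from the median, so a step beyond the end nearer the median can still lie within the allowance. This step is one of the 145 steps counted.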